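Let us start with what is drawn on the board. The first partner is `CC[CH:4]=[N+:3]=[N-:2]`: C4 carries an ethyl group and a hydrogen, it is doubly bonded to N3, and N3 is doubly bonded to the terminal N2. N3 bears the formal positive charge and N2 the formal negative one. The second partner is `CS[CH:9]=[CH2:7]`: C9 carries a methylthio group, and C7 is an unsubstituted methylene end. The product is `CC[C@@H:4]1[N:3]=[N:2][CH2:7][C@@H:9]1SC`, a ring of five atoms as drawn, with the ethyl group on C4 and the methylthio group on the neighbouring C9.

Which bonds have to change? C4-C9 forms and N2-C7 forms. C4-N3 drops to a single bond, and C9-C7 drops to a single bond as well. In the calculation the reacting atoms form a ring of five atoms at the saddle point.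

Now to our real question for today. How high is the barrier of this step, and from where do we count it? We need a convention before we write any energy on the board: the level is ωB97M-V/def2-TZVP//B3LYP-D3(BJ)/def2-SVP in the gas phase and the energies are given in electronic energy, unless something else is named; a barrier is counted from the separated molecules.

With that convention, the saddle point gives us a 17.2 kcal/mol barrier in electronic energy above the separated molecules at ωB97M-V/def2-TZVP//B3LYP-D3(BJ)/def2-SVP in the gas phase.

Two molecules meet here. What does the climb look like when we count it from the complex of the two partners? Taking the complex as the starting point, we find a 21.3 kcal/mol barrier in electronic energy above the complex of the two partners at ωB97M-V/def2-TZVP//B3LYP-D3(BJ)/def2-SVP in the gas phase. Both entries describe one and the same saddle point.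

How far apart do the two starting points lie at the level of the geometry itself? There, counted from the complex of the two partners the barrier in electronic energy at B3LYP-D3(BJ)/def2-SVP in the gas phase is 6.1 kcal/mol higher than counted from the separated molecules. The depth of the complex is no sharp number here: in a double-zeta basis close partners borrow each other's basis functions, and that lowers both the complex and the transition state by a few kcal/mol against the separated molecules.

Next we keep the geometries as they are and change the level. What does each one give? Side by side, on the geometries optimised at B3LYP-D3(BJ)/def2-SVP, the saddle point's and those of the minima on both sides, the barrier in electronic energy above the separated molecules in the gas phase comes to 12.9 kcal/mol at B3LYP-D3(BJ)/def2-SVP, 16.0 kcal/mol at M06-2X/6-311+G(d,p), 14.8 kcal/mol at PBE0-D3(BJ)/def2-TZVP, 19.5 kcal/mol at ωB97X-D/def2-TZVP and 17.2 kcal/mol at ωB97M-V/def2-TZVP.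

We can also write each of them as a shift against the geometry's own level. For one of them, set against B3LYP-D3(BJ)/def2-SVP, PBE0-D3(BJ)/def2-TZVP//B3LYP-D3(BJ)/def2-SVP raises the barrier, counted from the separated molecules, by 1.8 kcal/mol, both in electronic energy in the gas phase. For another, set against B3LYP-D3(BJ)/def2-SVP, M06-2X/6-311+G(d,p)//B3LYP-D3(BJ)/def2-SVP raises the barrier, counted from the separated molecules, by 3.0 kcal/mol, both in electronic energy in the gas phase. And for the last one that we put on the board, set against B3LYP-D3(BJ)/def2-SVP, ωB97X-D/def2-TZVP//B3LYP-D3(BJ)/def2-SVP raises the barrier, counted from the separated molecules, by 6.5 kcal/mol, both in electronic energy in the gas phase.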